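Let us put the step on the board and take our time over it: `Oc1nc[n:5]c2c(n[nH]c21)[C@H]1[C@H](O)[C@H](O)[C@H](N1)CO.[CH3:4][Br:2]>>c12[n+:5](cnc(c2[nH]nc1[C@@H]1N[C@H](CO)[C@H]([C@H]1O)O)O)[CH3:4].[Br-:2]`.

The forecaster pictured a neutral ring nitrogen attacking the methyl carbon from behind and expelling bromide. The forecaster reasoned that two neutral molecules must make a pair of separated charges here, so the transition state should be strongly polar. The forecaster argued that this charge separation would push the barrier up. The forecaster judged N5 a weaker nucleophile than simple pyridine, since the second ring nitrogen and the electron-poor fused system should weaken it. The sugar ring on the nearby pyrazole carbon was expected to hinder the approach of the methyl group.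

Then the forecaster weighed the other side. The forecaster argued that the large polarizable substrate should stabilize the developing charge. The forecaster reasoned that the sugar hydroxyl groups or the ring amine might reach toward the departing bromide and lower the energy. The forecaster concluded that these gains could offset much of the hindered approach and the weak nucleophilicity. The forecaster reasoned that joining two separate molecules should cost further free energy on top of its electronic estimate. For the transition state the forecaster pictured C4-Br2 strongly stretched. The forecaster expected N5-C4 to be clearly longer there than in the product.

Now we turn to what we have computed for this step.

What happens here is a substitution of halide by a pyridine-type ring nitrogen.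

Both geometries and energies rest on the neural network potential OrbMol v2.

The scale is gas-phase free energy (298 K, 1 atm, low modes treated after Grimme), from the separated molecules, if nothing else is said.

How large is the barrier? The computation returns a barrier of 42.5 kcal/mol. The path started from a single starting conformer.

The blind forecast of 31.0 kcal/mol for the barrier proved 11.5 kcal/mol too low.

Let us look at the saddle point itself, and first at the atoms that define the axis of the displacement. The optimised structure shows N5-C4-Br2 at 173° in the transition structure.

GFN2-xTB supplied charges and Wiberg bond orders.

On that scale we find an N5-C4 bond order of 0.39 in the transition structure and a C4-Br2 bond order of 0.54.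

Now the lengths, and we begin with the bond that breaks. In the reactant we have a C4-Br2 separation of 1.94 Å at the path's reactant end. Next comes C4-Br2 at 2.48 Å at the saddle.

The guess of 2.47 Å for C4-Br2 turned out 0.01 Å too short.

We turn to the bond that forms, and we write its final length on the board. Here we have N5-C4 at 1.48 Å at the end of the path. Beside it we set N5-C4 at 1.91 Å in the transition structure.

The forecast of 1.97 Å for N5-C4 proved 0.06 Å too long. The potential mimics ωB97M-V with def2-TZVPD.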